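The bonds to be made and broken stand in `C[C:9]#[N+:7][S-:3].CC[C:6](C1CC1)=[O:8]>>CC[C@@:6]1(C2CC2)[S:3][N:7]=[C:9](C)[O:8]1`: C9-O8 and S3-C6 form, and none breaks. As drawn, from left to right, this step is a 1,3-dipolar cycloaddition of a nitrile sulfide to a carbonyl group.

What does each molecule bring to the step? The nitrile sulfide `C[C:9]#[N+:7][S-:3]` is a chain of three heavy atoms with a methyl group at its carbon end: C9 bears that methyl group and a triple bond to N7, and N7 bears the terminal S3. As drawn, N7 carries a formal positive charge and S3 a formal negative charge, and the molecule is neutral overall. The ketone `CC[C:6](=[O:8])C1CC1` has its carbonyl group at C6 and O8. C6 bears an ethyl group and a cyclopropyl group beside its double bond to O8.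

Which atom pairs with which? The two ends of the chain, C9 and S3, meet the two atoms of the carbonyl group. C9 takes the oxygen, O8, and S3 takes the carbon, C6.

What happens to the bonds already present between these atoms? C9-N7 drops to a double bond. O8-C6 drops to a single bond. The methyl, ethyl and cyclopropyl groups take no part in any bond change.

What is new in the product? `CC[C@:6]1(C2CC2)[O:8][C:9](C)=[N:7][S:3]1` holds a new five-membered ring of one oxygen, one sulfur, one nitrogen and two carbons. C6 now bears S3, O8, the ethyl group and the cyclopropyl group, and it is a stereocentre, drawn as one configuration. The formal charges on N7 and S3 are gone.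

The geometries come from B3LYP-D3(BJ)/def2-SVP; the barriers, electronic energies in the gas phase, count from the separated molecules. Between M06-2X/def2-TZVP and ωB97M-V/def2-TZVP this step's barrier moves by -2.5 kcal/mol: from 10.3 kcal/mol to 7.8 kcal/mol. For that change the class's median is -1.9 kcal/mol over 42 steps computed alike; eight of ten lie between -2.5 kcal/mol and -1.4 kcal/mol; this step lies at the lower edge of that span. For a next step of this class computed alike: add the class's median to the barrier at M06-2X/def2-TZVP and allow for 0.6 kcal/mol: in eight of ten or more of these steps the sum lay that near the barrier at ωB97M-V/def2-TZVP. This step's own sum, 8.4 kcal/mol, misses its barrier at ωB97M-V/def2-TZVP by 0.6 kcal/mol: within the allowance; with nothing added the two barriers lie 2.5 kcal/mol apart; this step is itself among the 42 steps counted.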